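Read `[O:9]=[CH2:3].[H]/N=C\[CH:7]([NH2:2])[CH2:6]N>>[H]/N=C\[CH:7]=[N:2]\[H].N[CH2:6][CH2:3][OH:9]` with me: which bonds have to be made and which broken among C3, O9, C6, C7, N2 and H2? The steps of one class all share one pattern of changing bonds between the same elements; in this step a carbon-carbon bond forms, a hydrogen-oxygen bond forms, a carbon-carbon bond breaks, a hydrogen-nitrogen bond breaks, a carbon-nitrogen single bond becomes a double bond and a carbon-oxygen double bond becomes a single bond; the members are steps that start from two molecules, taken from a public data set and computed anew. The class takes in which changing bonds share an atom and leaves out all else in a structure; in size the members go up to 10 non-hydrogen atoms.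

Start with the two partners. The small molecule is formaldehyde: C3 carries two hydrogens and a double bond to O9. The other molecule has a chain of three carbons, and you find C7 in the middle of it. C7 bears one hydrogen, the amino nitrogen N2, the methylene carbon C6 and a carbon with a double bond to an imine nitrogen. N2 carries H2 and one further hydrogen, and C6 carries an amino group and two hydrogens.

What has to happen at these atoms? C3-C6 forms, and O9-H2 forms. C6-C7 breaks, and H2-N2 breaks. C7-N2 rises to a double bond, and C3-O9 drops to a single bond. What shape do the reacting atoms take? At the saddle point they form a ring of six atoms.

And what do you hold at the end? You hold two new molecules: an amino alcohol, with C3 bonded to C6 and the former H2 on O9, and a diimine, in which N2 keeps one hydrogen.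

Gas phase, electronic energies, barriers from the separated molecules; the geometries come from B3LYP-D3(BJ)/def2-SVP. From M06-2X/def2-TZVP to ωB97M-V/def2-TZVP this step's barrier goes from 64.5 kcal/mol to 67.0 kcal/mol: by +2.5 kcal/mol. In its class, 98 steps computed alike, the same change comes to +1.6 kcal/mol in the median and to between +0.6 kcal/mol and +2.7 kcal/mol in eight of ten: this step lies inside that span. What carries over to a next step computed alike is the barrier at M06-2X/def2-TZVP plus the class's median, with an allowance of 1.1 kcal/mol, as an estimate of the barrier at ωB97M-V/def2-TZVP: in the class itself that held for eight of ten or more of the steps. For this step the sum of 64.5 kcal/mol and the median is 66.1 kcal/mol; the barrier at ωB97M-V/def2-TZVP is 67.0 kcal/mol, 0.9 kcal/mol away, within the allowance; without the median the distance is 2.5 kcal/mol. This step is itself among the 98 steps counted.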